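`CO[C:4](=[O:2])[N-:9][N+:6]#[C:7]c1ccc(C#N)cc1`

Which of the bonds C7-O2, C4-O2, N9-C4 and C7-N6 have to be made or broken in `CO[C:4](=[O:2])[N-:9][N+:6]#[C:7]c1ccc(C#N)cc1>>CO[c:4]1[o:2][c:7](-c2ccc(C#N)cc2)[n:6][n:9]1`? As drawn, from left to right, this step is a ring closure of an N-acyl nitrile imine to a 1,3,4-oxadiazole. The ring closes through the carbonyl oxygen of the alkoxycarbonyl group on nitrogen, not through that group's alkoxy oxygen.

What is the reactant? A methoxy group stands on C4, a carbonyl carbon that is double-bonded to O2 and single-bonded to N9. N9 carries the formal negative charge, and its neighbour N6 carries the formal positive charge. N6 is triple-bonded to C7, and C7 bears a phenyl ring with a cyano group in the para position. O2 and C7 stand at the two ends of this open chain, with no bond between them.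

What is the product? It is a neutral five-membered ring of C4, O2, C7, N6 and N9, with the methoxy group on C4 and the cyanophenyl group on C7.

What changes between the two? C7-O2 forms, and it is the one new bond; no bond breaks. In a Kekulé drawing of the ring, C4-O2 drops to a single bond, N9-C4 rises to a double bond, and C7-N6 drops to a double bond.

What does this mean for the reacting atoms? O2 has one neighbour in the reactant and two in the product, C4 and C7. C7 has two neighbours in the reactant, N6 and a carbon of the aryl group, and three in the product. The formal charges on N9 and N6 are absent from the product.

No structure was relaxed in a solvent model: each such model acts on the gas-phase geometries as they are; the barriers told here are electronic energies, all at B3LYP-D3(BJ)/def2-SVP; every barrier is taken from the reactant at its lowest located minimum. This step's barrier stands at 11.1 kcal/mol in the gas phase and at 13.1 kcal/mol in a conductor-like polarizable continuum model of acetonitrile: a change of +2.0 kcal/mol. Across the 134 steps counted in this class, the same change of medium shifts the barrier by +1.5 kcal/mol in the median, and by +0.6 kcal/mol to +1.9 kcal/mol in eight of ten; this step belongs to those counted and lies above that span. For a further step that belongs to this class, the estimate of the barrier in the conductor-like model of acetonitrile is the value in the gas phase plus 1.5 kcal/mol, the margin being 0.9 kcal/mol (so far does the span reach from its median); such a margin leaves the continuum model's own error aside; more than half of the median shift is margin here (0.9 kcal/mol of 1.5 kcal/mol): the direction carries to a further step, the size much less so. Worked through for this step, 11.1 kcal/mol plus 1.5 kcal/mol equals 12.6 kcal/mol; computed in the conductor-like model of acetonitrile, the barrier is 13.1 kcal/mol, so that 0.5 kcal/mol lies between the two, inside the margin; with nothing added the gap would be 2.0 kcal/mol; a step past the span's end nearer the median may still be inside the margin, which goes by the longer side.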